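`CC(=O)[CH:7]=[N+:8]=[N-:5].C/[CH:4]=[CH:2]/CO`

Five atoms carry everything here: C7, N8, N5, C2 and C4. At the saddle point they form the ring of reacting atoms, with the acetyl carbonyl group s-trans to the C7-N8 bond. I start from the two molecules. One is `CC(=O)[CH:7]=[N+:8]=[N-:5]`, with an acetyl group on C7 and the chain C7, N8, N5 running to a formally negative terminal nitrogen. The other is `C/[CH:4]=[CH:2]/CO`, an alkene with a methyl group on C4 and a hydroxymethyl group on C2.

I join the ends. C7-C4 forms. N5-C2 forms. Two new bonds, in the same step. Then I tidy the old ones. C7-N8 drops to a single bond. C4-C2 drops to a single bond. What I get is `CC(=O)[C@H:7]1[N:8]=[N:5][C@@H:2](CO)[C@@H:4]1C`. I check the drawing: acetyl still on C7, methyl on C4, hydroxymethyl on C2, and a nitrogen-nitrogen double bond left in the ring. Good. I commit to that.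

Now the energies. First the convention: unless something else is named, an energy here is an electronic energy at B3LYP-D3(BJ)/def2-SVP in the gas phase, and a barrier is counted from the separated molecules. The saddle point and the minima on both sides were optimised at B3LYP-D3(BJ)/def2-SVP; every other level is a single point on those structures.

How high is the climb at the geometry's own level? For this cycloaddition I have a barrier of 14.2 kcal/mol in electronic energy above the separated molecules at B3LYP-D3(BJ)/def2-SVP in the gas phase. And what comes back on the product side? The same level yields a reaction energy in electronic energy between the separate, relaxed molecules of the two sides at B3LYP-D3(BJ)/def2-SVP in the gas phase that comes to -28.8 kcal/mol.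

What does each of the other levels make of the same saddle point? I take them by name, one at a time. I begin with the same basis set. There the saddle point stands at a barrier of 23.6 kcal/mol in electronic energy above the separated molecules at B3LYP/def2-SVP//B3LYP-D3(BJ)/def2-SVP in the gas phase. As for the shift, set against B3LYP-D3(BJ)/def2-SVP, B3LYP/def2-SVP//B3LYP-D3(BJ)/def2-SVP raises the barrier, counted from the separated molecules, by 9.4 kcal/mol, both in electronic energy in the gas phase.

Next, the geometry's own functional with the other basis set. This single point yields a barrier of 18.9 kcal/mol in electronic energy above the separated molecules at B3LYP-D3(BJ)/def2-TZVP//B3LYP-D3(BJ)/def2-SVP in the gas phase. Here, set against B3LYP-D3(BJ)/def2-SVP, B3LYP-D3(BJ)/def2-TZVP//B3LYP-D3(BJ)/def2-SVP raises the barrier, counted from the separated molecules, by 4.6 kcal/mol, both in electronic energy in the gas phase. On the product side it has a reaction energy in electronic energy between the separate, relaxed molecules of the two sides at B3LYP-D3(BJ)/def2-TZVP//B3LYP-D3(BJ)/def2-SVP in the gas phase that comes to -23.1 kcal/mol.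

Then another name. I note a barrier of 21.9 kcal/mol in electronic energy above the separated molecules at M06-2X/def2-TZVP//B3LYP-D3(BJ)/def2-SVP in the gas phase. For this one, set against B3LYP-D3(BJ)/def2-SVP, M06-2X/def2-TZVP//B3LYP-D3(BJ)/def2-SVP raises the barrier, counted from the separated molecules, by 7.7 kcal/mol, both in electronic energy in the gas phase.

One level is left on my list. It assigns a barrier of 19.5 kcal/mol in electronic energy above the separated molecules at ωB97X-D/6-311+G(d,p)//B3LYP-D3(BJ)/def2-SVP in the gas phase. For the shift, set against B3LYP-D3(BJ)/def2-SVP, ωB97X-D/6-311+G(d,p)//B3LYP-D3(BJ)/def2-SVP raises the barrier, counted from the separated molecules, by 5.3 kcal/mol, both in electronic energy in the gas phase. Outside that comparison, ωB97M-V/def2-TZVP, which benchmarks usually find more accurate, gives this step a barrier of 20.0 kcal/mol and a reaction energy of -34.8 kcal/mol on the same geometries.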